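Student: Which bonds change in `C[C:3](C)([S@+:9](c1ccncc1)[CH2-:1])[CH3:4]>>c1cc([S:9][CH3:1])ccn1.C[C:3](C)=[CH2:4]`, and what can I say of its reaction energy?

Tutor: One bond has to form, H4-C1, and two have to break, H4-C4 and C3-S9. The step drawn here, read from left to right, is an alpha',beta elimination of a free sulfonium ylide over five centres, the ylide carbon taking the beta hydrogen, giving an alkene and a sulfide. On the left stands one molecule, a neutral sulfonium ylide with two formal charges: the plus on S9 and the minus on C1, a methylene carbon with two hydrogens of its own. S9 is a stereocentre as drawn, and it carries a pyridine ring, bound through the ring carbon opposite the nitrogen. C3 is the quaternary carbon of a tert-butyl group, and C4 is one of that group's three methyl carbons, the one that gives up H4. On the right stand two molecules, each with no formal charge. One is a methyl pyridyl sulfide: C1 now holds the former H4 as the third hydrogen of a methyl group, and S9 is no stereocentre. The other is isobutene: C4-C3 rises to a double bond, with C4 as a methylene end and C3 holding the two remaining methyl groups.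

The geometries, the harmonic frequencies and the energies all come from one level, B3LYP-D3(BJ)/def2-SVP in the gas phase; for both reaction energies the reactant side's energy is taken off the product side's: a difference between the separate, relaxed molecules of the two sides; throughout this class one molecule becomes two; free energies are for ideal gases at 298.15 K, each species at 1 atm. This step's reaction energy is -34.6 kcal/mol in electronic energy and -48.1 kcal/mol in free energy: a correction of -13.5 kcal/mol. By itself the entropy term is -12.7 kcal/mol: each of the two products has translation and rotation of its own, where the one reactant had a single share; beside the entropy term stands -0.8 kcal/mol of zero-point energy and thermal enthalpy. Leaving the class aside and counting all 8,144 computed steps in which one molecule becomes two, none larger than 24 non-hydrogen atoms, the corrections centre on a median of -15.1 kcal/mol, with four in five between -17.1 kcal/mol and -13.3 kcal/mol; for a similar step of a class not counted here: take 15.1 kcal/mol off its electronic reaction energy; margin 2.0 kcal/mol. The margin is too narrow for some kinds of splitting, though, which take off about 18 kcal/mol. Within the class, over 50 counted steps, the correction has its median at -12.9 kcal/mol; -13.6 kcal/mol to -11.8 kcal/mol holds four of five; this step's own correction lies inside that range. To estimate the reaction energy in free energy of a further step of this class, take 12.9 kcal/mol off its electronic reaction energy and allow 1.1 kcal/mol, that range's farthest reach from its median; a margin here is on the correction alone, not on the reaction energy's own accuracy. The coarser rule, worked on this step, gives -49.7 kcal/mol where the calculation has -48.1 kcal/mol: 1.6 kcal/mol apart, inside the coarser rule's margin of 2.0 kcal/mol. With the class's median instead, -34.6 kcal/mol less 12.9 kcal/mol makes -47.5 kcal/mol, 0.6 kcal/mol away from the computed -48.1 kcal/mol, inside the class's margin of 1.1 kcal/mol; on this step the class's rule is the closer of the two.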